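What is the barrier of this step, and what should I allow for on a next step of the same class?

Let us start with the groups on the reacting atoms in `[CH3:7][OH:3].C/[N:8]=[CH:9]/c1cccnc1>>[CH2:7]=[O:3].C[NH:8][CH2:9]c1cccnc1`. The step drawn here, read from left to right, is an uncatalysed transfer of two hydrogens from an alcohol to an imine.

The alcohol is methanol. C7 carries three hydrogens, H7 among them, and is bonded to O3. O3 carries H3 and has no other bond beyond the one to C7. The labelled atoms, together with H3 and H7, make six atoms in all, and every bond that changes runs between two of them.

The imine has a double bond between N8 and C9. N8 carries a methyl group and no hydrogen. C9 carries one hydrogen and a pyridine ring, a six-membered ring with one nitrogen. A single ring carbon separates that nitrogen from the ring carbon bonded to C9. The ring nitrogen bears no label, and no bond to it changes. Neither molecule carries a formal charge as drawn.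

Now the bonds. On the alcohol, H7-C7 breaks and O3-H3 breaks. On the imine, H7-C9 forms and H3-N8 forms. Two bonds break and two form, and each of the two hydrogens ends on a new atom. C7-O3 rises to a double bond, and C9-N8 drops to a single bond.

The products are formaldehyde, `[CH2:7]=[O:3]`, and the secondary amine `C[NH:8][CH2:9]c1cccnc1`. In formaldehyde, C7 keeps its two unnamed hydrogens. In the amine, N8 now bears the former H3 beside its methyl group, and C9 now bears the former H7 beside its original hydrogen and the ring.

Both barriers are electronic energies in the gas phase, counted from the separated molecules, on geometries from B3LYP-D3(BJ)/def2-SVP. The barrier of this step: 27.5 kcal/mol at B3LYP/def2-SVP; 21.2 kcal/mol at B3LYP-D3(BJ)/def2-SVP; the move, -6.3 kcal/mol. Over 92 steps of the class, computed alike, that change has a median of -6.3 kcal/mol; its middle eight tenths run from -7.8 kcal/mol to -5.1 kcal/mol: this step lies inside that span. What to allow for on a next step of this class computed alike: 1.5 kcal/mol around the barrier at B3LYP/def2-SVP with the class's median added, as in eight of ten or more of these steps. For this step too the sum came within the allowance: 21.2 kcal/mol, 0.0 kcal/mol from its barrier at B3LYP-D3(BJ)/def2-SVP; with nothing added the two barriers lie 6.3 kcal/mol apart; this step is itself among the 92 steps counted. With the geometries unchanged, a better level, ωB97M-V/def2-TZVP, gives this step a barrier of 31.6 kcal/mol.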